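`N#C[C:7]1=[C:6](C#N)[C@H:5]2[CH2:1][CH2:8][C@@H:10]1[CH:4]=[C:11]2C(F)(F)F`

The bridgehead carbon C5 bears one hydrogen and is bonded to C6, which carries a cyano group, and to C11, which carries the trifluoromethyl group. The other bridgehead carbon, C10, also bears one hydrogen and is bonded to C7, which carries the second cyano group, and to C4, which bears only hydrogen. C6 and C7 share a double bond, as do C4 and C11. C1 and C8 are methylene carbons joined to each other, and they link C5 to C10 as a two-carbon bridge. The reaction as drawn is `N#C[C:7]1=[C:6](C#N)[C@H:5]2[CH2:1][CH2:8][C@@H:10]1[CH:4]=[C:11]2C(F)(F)F>>N#C[c:7]1[c:6](C#N)[cH:5][c:11](C(F)(F)F)[cH:4][cH:10]1.[CH2:1]=[CH2:8]`. As drawn, from left to right, this step is a retro-Diels-Alder loss of an alkene from a bicyclooctadiene to an arene. C5-C1 and C10-C8 break, C1 and C8 leave as ethylene, `C=C`, and the six remaining carbons form the benzene ring of `N#Cc1ccc(C(F)(F)F)cc1C#N`.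

The forecaster reasoned that the two breaking bonds would be nearly equivalent. It expected the cyano groups to make only a marginal difference between them, so the two bonds should lengthen together. A single transition state with no intermediate should lie between the two ends, so the path should run in one stage. The forecaster reasoned that the new benzene ring would make the step strongly exothermic, so the transition state should come early. The forecaster reasoned that the electron-withdrawing groups would lower the barrier somewhat, and it guessed a figure for that barrier in advance.

For the energies along the way, unless something else is named, an energy here is an electronic energy at B3LYP-D3(BJ)/def2-SVP in the gas phase, and a barrier is counted from the minimum at the reactant end of the path. For the two breaking bonds, the bond orders are of Wiberg's kind, in the IAO basis. The bonds to watch along the path are C5-C1 and C10-C8. 4% into the stretch of the path in which the bonds change, the electronic energy at B3LYP-D3(BJ)/def2-SVP in the gas phase stands at 7.6 kcal/mol above the minimum at the reactant end of the path; C5-C1 is 1.68 Å long (bond order 0.89), C10-C8 is 1.72 Å long (0.88).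

Where does the transition state lie? The transition state lies at 46% of the stretch of the path in which the bonds change. On the bond orders at that point, the blind forecast that the transition state would be early does not hold: the two breaking bonds have made 53% of their change in bond order at the transition state, on average: by that measure (under 40% early, over 60% late) it is central; where it lies on the way, in per cent of the stretch, is another measure.

How high is the climb? The calculation gives a barrier in electronic energy above the minimum at the reactant end of the path at ωB97M-V/def2-TZVP//B3LYP-D3(BJ)/def2-SVP in the gas phase that comes to 37.2 kcal/mol. Beside it stands a barrier in electronic energy above the minimum at the reactant end of the path at B3LYP-D3(BJ)/def2-SVP in the gas phase that comes to 30.9 kcal/mol. The blind forecast of 31.0 kcal/mol for the barrier in electronic energy above the minimum at the reactant end of the path at B3LYP-D3(BJ)/def2-SVP in the gas phase came out 0.1 kcal/mol too high, which counts as a hit.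

Do C5-C1 and C10-C8 change together or one after the other? The blind forecast that the two bonds would change together along the path holds: along the path C10-C8 and C5-C1 change together. C5-C1 is half changed at 45% of the stretch of the path in which the bonds change, and C10-C8 is half changed at 44% of that stretch. The blind forecast that the path would run in one stage holds: the path has a single stage.

The carbons C1 and C8 are the atoms to look at next, with their bonds to C5 and C10. 99% into the stretch of the path in which the bonds change, the electronic energy at B3LYP-D3(BJ)/def2-SVP in the gas phase stands at 13.2 kcal/mol above the minimum at the reactant end of the path; C5-C1 is 2.63 Å long (bond order 0.05), C10-C8 is 2.65 Å long (0.05). The point at 99% of that stretch is not the path's end: its energy stands 11.5 kcal/mol above the minimum at the product end of the path. The step has a reaction energy in electronic energy between the minima at the two ends of the path at B3LYP-D3(BJ)/def2-SVP in the gas phase that comes to 1.7 kcal/mol. At this level and between these minima, the step is slightly uphill, so the blind forecast that it would be strongly exothermic does not hold.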